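On seeing the structures, the forecaster judged the linear dipole to be unstable and weakly bound. The step in view is `COC(=O)C[C:7]#[N+:2][S-:4].COC(=O)[CH:6]=[CH2:8]>>COC(=O)C[C:7]1=[N:2][S:4][CH2:8][C@H:6]1C(=O)OC`. As drawn, from left to right, this step is a 1,3-dipolar cycloaddition of a nitrile sulfide to an alkene. Partner A is `COC(=O)C[C:7]#[N+:2][S-:4]`, which bears N2, S4 and C7, and partner B is `[CH2:8]=[CH:6]C(=O)OC`, which bears C6 and C8.

The drawn product carries a five-membered ring. Two bonds form, C7-C6 and S4-C8. The C7-N2 triple bond of the drawing becomes a double bond, and C6-C8 drops to a single bond. C6 bears the ester group, C8 is the bare methylene end of the double bond, and C7 carries the methylene with the second ester group.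

The forecaster reasoned that a dipole of this kind stores much energy and that the ring closed from it is strongly bonded, so the step should release a great deal of energy. The forecaster concluded that the barrier above the pre-reaction complex should be low. The forecaster assumed a concerted addition, and it reasoned that such a strongly exothermic addition should have an early transition state. Both forming bonds should then still be long at that point. The forecaster argued that sulfur is large and forms long bonds, so S4-C8 should be the longer of the two. The forecaster expected C7-C6 to be the shorter contact, with a final length that should also be the shorter.

The calculation now takes up these questions in turn, and energies come first. One convention applies throughout: the level is ωB97M-V/def2-TZVP//B3LYP-D3(BJ)/def2-SVP in the gas phase and the energies are given in electronic energy, unless something else is named; a barrier is counted from the complex of the two partners. The path runs in one stage, and the saddle point has a single imaginary frequency of 351i cm-1. From one end of that path to the other, the calculation returns a reaction energy of -45.0 kcal/mol in electronic energy between the minima at the two ends of the path at ωB97M-V/def2-TZVP//B3LYP-D3(BJ)/def2-SVP in the gas phase. The height of the saddle point is the next matter. In the computed profile there stands a barrier in electronic energy above the complex of the two partners at ωB97M-V/def2-TZVP//B3LYP-D3(BJ)/def2-SVP in the gas phase that comes to 9.9 kcal/mol. The blind forecast of 10.5 kcal/mol for the barrier in electronic energy above the complex of the two partners at ωB97M-V/def2-TZVP//B3LYP-D3(BJ)/def2-SVP in the gas phase was 0.6 kcal/mol too high, which counts as a hit.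

Geometry at the saddle point comes next, starting with the carbon-carbon contact. The optimised structure has C7-C6 measuring 2.31 Å at the transition state. The forecast of 2.30 Å for C7-C6 was 0.01 Å too short, which counts as a hit. The finished ring shows C7-C6 measuring 1.54 Å at the product end of the path. The contact to sulfur is the other distance of interest. Here the saddle point has S4-C8 measuring 2.59 Å at the transition state. The forecast of 2.48 Å for S4-C8 was 0.11 Å too short, which counts as a hit. In the finished ring stands S4-C8 measuring 1.85 Å at the product end of the path.

The frontier orbitals offer a further view of the encounter. Partner A brings the HOMO of partner A at -5.8 eV at B3LYP-D3(BJ)/def2-SVP and the LUMO of partner A at -0.5 eV at B3LYP-D3(BJ)/def2-SVP. Partner B brings the HOMO of partner B at -7.6 eV at B3LYP-D3(BJ)/def2-SVP and the LUMO of partner B at -1.4 eV at B3LYP-D3(BJ)/def2-SVP. Across the two molecules the levels pair up in two ways, and the gap from the HOMO of partner B to the LUMO of partner A at B3LYP-D3(BJ)/def2-SVP, 7.0 eV, is larger than the gap from the HOMO of partner A to the LUMO of partner B at B3LYP-D3(BJ)/def2-SVP, 4.4 eV.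

Charges and bond orders come next, and by bond order is meant the Wiberg bond order in the IAO basis, by charge the IAO charge, at B3LYP-D3(BJ)/def2-SVP. At the sulfur end the calculation has -0.11 e on S4 at the reactant end of the path against 0.06 e on S4 at the transition state. At the dipole's carbon end the figures are 0.12 e on C7 at the reactant end of the path against 0.14 e on C7 at the transition state. The ester-bearing carbon has -0.20 e on C6 at the reactant end of the path against -0.23 e on C6 at the transition state. Its methylene neighbour has -0.21 e on C8 at the reactant end of the path against -0.25 e on C8 at the transition state. For the molecules as wholes, partner A has given up 0.12 e of charge at the transition state, and partner B has taken up 0.12 e of charge at the transition state.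

In the motion across the saddle point, C7-C6 makes up 74% of the stretching of the two forming bonds in the imaginary mode, and S4-C8 makes up 26% of the stretching of the two forming bonds in the imaginary mode. The bond orders at that point describe all four changing bonds. The two forming bonds show C7-C6 with a bond order of 0.24 at the transition state and S4-C8 with a bond order of 0.34. The two bonds drawn as multiple show C7-N2 with a bond order of 2.22 and C6-C8 with a bond order of 1.57. Measured along the whole step, C7-C6 stands at 25% of its change in bond order, and S4-C8 stands at 33% of its change in bond order. The two forming bonds have made 29% of their change in bond order on average. Where the transition state lies along the path is what remains. The blind forecast that the transition state would be early holds: the transition state is early.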